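You asked what the saturated ring in this molecule does, and the answer begins with the rings: a nitrogen-containing ring shares a carbon-carbon double bond with a ketone-bearing carbocycle, and a saturated carbocycle hangs from the nitrogen-containing ring by a single bond.

`CC1=C(C(=O)Nc2ccccc2C)[C@H:1]([CH:4]2[CH2:6][CH2:5][CH2:3][CH2:2][CH2:7]2)C2=C(CCCC2=O)N1`

No bond forms or breaks: this is a cyclohexane ring moving out of its chair. The moving atoms run C4-C7-C2-C3-C5-C6 around that ring, and C1 links it to the rest of the molecule through its bond to C4. Behind both energies and geometries stands a neural network potential named OrbMol v2. Look at what sits on and beside the ring: C4 carries C1 and a hydrogen, with C6 and C7 as its ring neighbours. Beside C1 lie a ring carbon bearing an amide with a methylphenyl group and the carbon of the fused ring junction.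

The drawing leaves some questions open. Which way does C1 point from the ring at the start? What shape does the ring reach at the end? How much does the ring pucker along the way? What does the passage cost?

C1 on C4 is axial in the starting chair. A chair with an axial group need not be the lower of the ring's two chairs. A chair stands at the start and a twist-boat at the end. The total pucker of the ring is 0.54 Å in the chair, 0.58 Å at the top and 0.79 Å in the twist-boat. The potential approximates ωB97M-V with def2-TZVPD. Now take the energies along the path. The zero is the starting form, in gas-phase electronic energy. The path passes through a saddle point 8.6 kcal/mol above the start. The path began from one initial conformer. The second minimum sits 2.3 kcal/mol above the first, which leaves a return barrier of 6.3 kcal/mol. Other ways out of this chair, and the other chair, were not computed.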